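I begin with the left side. In `Cl/[CH:5]=[CH:7]/[CH:3]=[O:4]` a chlorine sits on C5, and C3 carries the carbonyl oxygen O4. C7 links C5 to C3. In `C1C[CH:8]=[CH:2]O1` the ring oxygen sits on C2. C8 is the other alkene carbon, and it carries a methylene group of the ring. That ring has five atoms.

The whole step reads `Cl/[CH:5]=[CH:7]/[CH:3]=[O:4].C1C[CH:8]=[CH:2]O1>>Cl[C@H:5]1[CH:7]=[CH:3][O:4][C@H:2]2OCC[C@@H:8]12`. The step drawn here, read from left to right, is a hetero-Diels-Alder reaction of a heterodiene with an alkene.

I commit to the bookkeeping now. C5-C8 forms. O4-C2 forms. C5-C7 drops to a single bond. C7-C3 rises to a double bond. C3-O4 drops to a single bond. C8-C2 drops to a single bond.

What would one expect from these structures? The forecaster judged the enal electron-poor and the enol ether electron-rich. It reasoned that C5 should be the most electrophilic site, at the end of the conjugated carbonyl system. It reasoned that C8 should be the nucleophilic end, remote from the ether oxygen. The forecaster expected C8 to attack C5 first. That attack should build positive character at C2, and O4 should close onto C2 only later. It expected a path in two stages through a single saddle point. It reasoned that one forming bond would be advanced at the saddle point and the other just begun, and that the average would be central. It thought the two partners well matched, and it guessed a barrier from that.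

Now I walk the path, starting from the reactant end. Energies are given in electronic energy at B3LYP-D3(BJ)/def2-SVP in the gas phase and a barrier is counted from the complex of the two partners, unless something else is named. Bond orders are Wiberg bond orders in the IAO basis. The saddle point is endo, with a ring of six reacting atoms.

Where does the transition state lie? The transition state lies at 40% of the stretch of the path in which the bonds change. I check C5-C8 and O4-C2 there. 40% of the way along the stretch of the path in which the bonds change, the electronic energy at B3LYP-D3(BJ)/def2-SVP in the gas phase lies 17.6 kcal/mol above the complex of the two partners; C5-C8 measures 2.02 Å (bond order 0.49), O4-C2 measures 2.31 Å (0.19).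

How high is the barrier? I note a barrier of 21.8 kcal/mol at ωB97M-V/def2-TZVP//B3LYP-D3(BJ)/def2-SVP in the gas phase, in electronic energy, above the complex of the two partners. Beside it stands a barrier of 17.6 kcal/mol at B3LYP-D3(BJ)/def2-SVP in the gas phase, in electronic energy, above the complex of the two partners. The blind forecast of 17.0 kcal/mol for the barrier in electronic energy above the complex of the two partners at B3LYP-D3(BJ)/def2-SVP in the gas phase turned out 0.6 kcal/mol too low, which counts as a hit.

How far along are the two forming bonds at the saddle point? The blind forecast that the transition state would be central does not hold: early or late is judged here by the bond orders: on average the two forming bonds have come 35% of their way at the transition state (early under 40%, late over 60%), which makes it early; the place on the way, in per cent of the stretch, is a second measure.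

I move on along the path and watch C5-C8 and O4-C2 again. 74% of the way along the stretch of the path in which the bonds change, the electronic energy at B3LYP-D3(BJ)/def2-SVP in the gas phase lies 1.1 kcal/mol above the complex of the two partners; C5-C8 measures 1.60 Å (bond order 0.92), O4-C2 measures 1.97 Å (0.53). From the point at 74% of that stretch the energy has 29.1 kcal/mol yet to fall to the minimum at the product end of the path. The calculation gives a reaction energy of -28.0 kcal/mol at B3LYP-D3(BJ)/def2-SVP in the gas phase, in electronic energy, between the minima at the two ends of the path.

Do the bonds change together or one after the other? The blind forecast that C5-C8 would change before O4-C2 along the path holds: along the path O4-C2 lags behind C5-C8. C5-C8 reaches half of its change at 40% of the stretch of the path in which the bonds change, and O4-C2 reaches half of its change at 65% of that stretch.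

How many stages does the path have? The blind forecast that the path would run in two stages does not hold: along the path the bonds change in one stage.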